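`C[O:4][C:1]1(O)C[O:3][CH2:5]1`

The reacting carbon C1 carries a hydroxyl group and the methoxy oxygen O4, and the reacting carbon C5 is a methylene group bound to C1 and to the ring oxygen O3, as drawn in `C[O:4][C:1]1(O)C[O:3][CH2:5]1>>C[O:4][CH2:5][C:1]1(O)C[O:3]1`. What changes in this step is this: two carbon-oxygen bonds form and two carbon-oxygen bonds break; the class of this step holds steps that start from one molecule, taken from two public data sets and computed anew, that share one pattern of such changes with it. For the class it counts which bonds change and which of them share an atom, nothing else in the molecule; no member has more than 9 non-hydrogen atoms. The reactant is a four-membered cyclic ether, its ring made of C1, C5, O3 and a further methylene carbon that joins O3 to C1. O4 bears a methyl group, and with the hydroxyl group beside it on C1 this ring carbon is a hemiketal centre. C1-O4 breaks and C5-O4 forms, which carries the methoxy group from C1 to C5. C5-O3 breaks and C1-O3 forms, which carries the ring oxygen from C5 to C1. At the saddle point the reacting atoms C1, O3, C5 and O4 form a ring of four atoms. The product holds a new three-membered cyclic ether, an epoxide whose ring is made of C1, O3 and the further methylene carbon. C1 now bears O3 and a methoxymethyl group, whose methylene carbon is C5.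

Gas phase, electronic energies, barriers from the minimum at the reactant end of the path; the geometries come from B3LYP-D3(BJ)/def2-SVP. 76.7 kcal/mol at B3LYP/def2-SVP, 77.0 kcal/mol at B3LYP-D3(BJ)/def2-SVP: this step's barrier moves by +0.3 kcal/mol between the two. For that change the class's median is -0.3 kcal/mol over 127 steps computed alike; eight of ten lie between -0.6 kcal/mol and 0.0 kcal/mol; this step lies over the upper end of that span. In the median the class hardly moves, by -0.3 kcal/mol: what matters is the allowance; what carries over to a next step computed alike is the barrier at B3LYP/def2-SVP plus the class's median, with an allowance of 0.3 kcal/mol, as an estimate of the barrier at B3LYP-D3(BJ)/def2-SVP: in the class itself that held for eight of ten or more of the steps. On this step itself the barrier at B3LYP/def2-SVP lies 0.3 kcal/mol from the one at B3LYP-D3(BJ)/def2-SVP; the median added brings it to 76.4 kcal/mol, 0.6 kcal/mol away: outside the allowance; here the barrier at B3LYP/def2-SVP taken as it is lies nearer than the sum. This step is itself among the 127 steps counted.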